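`O=c1o[cH:5][cH:3][cH:8][c:1]1Cl.c1csc([C:7]#[CH:4])c1`

The question: how does the group on C1 change the barrier of this cycloaddition, and which quantity at the transition state goes along with that barrier?

The reaction, drawn for the chloro member, is `O=c1o[cH:5][cH:3][cH:8][c:1]1Cl.c1csc([C:7]#[CH:4])c1>>O=C1O[C@@H:5]2[CH:3]=[CH:8][C@@:1]1(Cl)[C:7](c1cccs1)=[CH:4]2`. In the six-membered ring of `O=c1o[cH:5][cH:3][cH:8][c:1]1Cl` the varied group sits on C1, the carbon right beside the lactone carbonyl. C5 carries a hydrogen and is bonded to the ring oxygen. On the partner `[CH:4]#[C:7]c1cccs1`, C7 bears the thiophene ring and C4 is the terminal alkyne carbon with its hydrogen. Two bonds form, C1-C7 and C5-C4, so the varied group stands on a reacting atom. C1 and C5 become the bridgeheads of the product, joined by three bridges: the lactone unit, C8 and C3, and C7 and C4.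

The alkyne stays the same in all four members, and the rings are `O=c1o[cH:5][cH:3][cH:8][c:1]1Cl`, `O=c1o[cH:5][cH:3][cH:8][c:1]1C(F)(F)F`, `CO[c:1]1[cH:8][cH:3][cH:5]oc1=O` and `C[c:1]1[cH:8][cH:3][cH:5]oc1=O`. By the atom bonded to C1 they fall into three sets: chlorine in the chloro member, oxygen in the methoxy member, and carbon in the trifluoromethyl and methyl members. That carbon carries three fluorines in one and three hydrogens in the other.

From the structures one would expect the reaction to depend mainly on how low the acceptor orbital of the ring lies. The forecaster reasoned that the lactone carbonyl would make the ring an electron-poor diene and that the thiophene partner would supply density. Withdrawing groups should lower the barrier, and donors should raise it. The forecaster expected that trifluoromethyl would withdraw most strongly and give the lowest barrier. Chloro should come next, with inductive withdrawal and only weak lone-pair donation. The forecaster thought that methyl would be a mild donor and that it would stand third. The forecaster expected that methoxy would feed its lone pairs into the diene and that it would have the highest barrier.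

For the numbers, barriers are counted from the separated molecules; unless something else is named they are given in electronic energy, in the gas phase, at ωB97M-V/def2-TZVP//B3LYP-D3(BJ)/def2-SVP. The blind forecast that the barriers would rise in the order the trifluoromethyl member, the chloro member, the methyl member and the methoxy member does not hold: in rising order of the barrier in electronic energy above the separated molecules at ωB97M-V/def2-TZVP//B3LYP-D3(BJ)/def2-SVP in the gas phase: the methoxy member, 20.3 kcal/mol, and the chloro member, 20.8 kcal/mol, about the same; the methyl member, 22.1 kcal/mol; the trifluoromethyl member, 24.0 kcal/mol. The spread comes to a range of 3.7 kcal/mol between the lowest and the highest value of the barrier in electronic energy above the separated molecules at ωB97M-V/def2-TZVP//B3LYP-D3(BJ)/def2-SVP in the gas phase in the series. Its counterpart is a range of 2.4 kcal/mol between the lowest and the highest value of the barrier in electronic energy above the separated molecules at B3LYP-D3(BJ)/def2-SVP in the gas phase in the series.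

For the overall step, in rising order of the reaction energy in electronic energy between the separate, relaxed molecules of the two sides at ωB97M-V/def2-TZVP//B3LYP-D3(BJ)/def2-SVP in the gas phase: the methoxy member, -36.8 kcal/mol, and the chloro member, -36.5 kcal/mol, and the methyl member, -36.4 kcal/mol, and the trifluoromethyl member, -36.4 kcal/mol, about the same.

Now the transition state itself, where by bond order is meant the Wiberg bond order in the IAO basis, by charge the IAO charge, at B3LYP-D3(BJ)/def2-SVP. The transition state is early in all four members. C1-C7 has covered 11% of the way to its product bond order at the transition state of the trifluoromethyl member, and C5-C4 has covered 53% of the way to its product bond order. In the calculation, C1-C7 has covered 15% of the way to its product bond order at the transition state of the methoxy member, and C5-C4 has covered 48% of the way to its product bond order.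

How long is C1-C7 at the transition state? In rising order of the length of C1-C7 at the transition state: the methoxy member, 2.70 Å; the methyl member, 2.82 Å, and the chloro member, 2.83 Å, about the same; the trifluoromethyl member, 3.10 Å. Does that distance go along with the barrier?

Among the four members, in every pair that differs in both, the lower barrier in electronic energy above the separated molecules at ωB97M-V/def2-TZVP//B3LYP-D3(BJ)/def2-SVP in the gas phase goes with the shorter C1-C7 distance at the transition state; in one further pair the barrier differs though that distance does not.

Now the charge on C1. In rising order of the charge on C1 at the transition state: the trifluoromethyl member, -0.17 e; the chloro member, -0.10 e; the methyl member, -0.04 e; the methoxy member, 0.14 e. Does this charge go along with the barrier?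

Among the four members, in four of the five pairs that differ in both, the lower barrier in electronic energy above the separated molecules at ωB97M-V/def2-TZVP//B3LYP-D3(BJ)/def2-SVP in the gas phase goes with the more positive charge on C1 at the transition state, in the other one with the more negative.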